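Student: How can I say something about the barrier of this ring opening when I have only the drawings?

What can be said about this barrier before anything is computed for this molecule? Let us begin with the structures and see which questions they raise. The reactant is `O=C(O)[C@H:1]1[CH-:5][N@H+:3]1O`. Its ring has three atoms: C1, C5 and N3. C1 carries the carboxylic acid group and a hydrogen. C5 is drawn with a formal negative charge, and N3, which bears a hydroxyl group and a hydrogen, is drawn with a formal positive charge. The product is `O=C(O)/[CH:1]=[CH:5]\[NH:3]O`, an open chain. Compare the two drawings atom by atom. N3 is still joined to C5, but the ring is gone, so N3-C1 breaks. C5-C1, drawn single in the reactant, rises to a double bond in the product. Both formal charges have vanished from the drawing. One bond breaks and nothing new forms, and the reacting atoms make a ring of three atoms at the transition state.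

Now, you are not alone with this molecule, for other reactions make the same bond changes. What do they share, and how many of them stand behind the numbers?

The class is defined by the bonds that break and change their bond order (N3-C1 breaks, and C5-C1 changes its bond order), by one reactant molecule and by the RGD1 data set, computed anew at B3LYP-D3(BJ)/def2-SVP; nothing else is shared by rule. The numbers of the class are counted over 33 of the reactions of this class from the RGD1 data set that we have computed anew, drawn by lot, each with a path of our own that joins its two ends.

Start with geometry. How far has the breaking bond stretched at the saddle points of these relatives? The calculations on them show a median N3-C1 length of 1.83 Å at the transition states of the class, with a 90th-percentile N3-C1 length of 1.93 Å. What does that say for our molecule? As for the length, the class card's estimate of 1.84 Å for N3-C1 at the transition state, made without this reaction, came out 0.11 Å too long. The optimised saddle point of this reaction itself has N3-C1 measuring 1.73 Å at the transition state. Where on the path does that place it? Here the saddle point is early.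

Only now do we turn to energies, and a convention is needed for them: the level is ωB97M-V/def2-TZVP//B3LYP-D3(BJ)/def2-SVP in the gas phase and the energies are given in electronic energy, unless something else is named; a barrier is counted from the minimum at the reactant end of the path.

How high do the relatives have to climb? Their anchor is a median barrier of the class of 10.2 kcal/mol in electronic energy above the minimum at the reactant end of the path. The spread around it is marked at one end by a 10th-percentile barrier of the class of 7.0 kcal/mol. At the other end stands a 90th-percentile barrier of the class of 16.2 kcal/mol. And where do they end up once the ring is open? For that, the same set of reactions has a median reaction energy of the class of -50.7 kcal/mol in electronic energy.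

How good is such a number when it is lent to one molecule? For our case, the class card's estimate of 10.2 kcal/mol for the barrier in electronic energy above the minimum at the reactant end of the path at ωB97M-V/def2-TZVP//B3LYP-D3(BJ)/def2-SVP in the gas phase, made without this reaction, came out 1.1 kcal/mol too high. How does this way of estimating do over the set as a whole? The test of the card against itself yields a mean absolute error of 2.7 kcal/mol for the card's own estimate of the barrier in electronic energy (the median of the other members), each member left out in turn.

Last come the values that belong to this molecule alone. Opening the ring comes with a reaction energy of -68.9 kcal/mol in electronic energy between the minima at the two ends of the path at ωB97M-V/def2-TZVP//B3LYP-D3(BJ)/def2-SVP in the gas phase. The climb to the saddle point is a barrier of 9.1 kcal/mol in electronic energy above the minimum at the reactant end of the path at ωB97M-V/def2-TZVP//B3LYP-D3(BJ)/def2-SVP in the gas phase.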